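`C=[CH:1][O:6]C.C=C(C)[CH:2]=[CH2:4]`

Reading the drawing, a methoxy group sits on C1 and an isopropenyl group sits on C2 in `C=[CH:1][O:6]C.C=C(C)[CH:2]=[CH2:4]>>C=C(C)[CH:2]([CH2:4][O:6]C)[CH:1]=C`. This step is classed by the bonds that change in it: a carbon-carbon bond forms, a carbon-oxygen bond forms, a carbon-oxygen bond breaks and a carbon-carbon double bond becomes a single bond; the other members are steps that start from two molecules, taken from a public data set and computed anew, that share this pattern. The class takes in which changing bonds share an atom and leaves out all else in a structure; in size the members go up to 10 non-hydrogen atoms. The first molecule, `C=[CH:1][O:6]C`, is methyl vinyl ether: C1 is the inner carbon of its vinyl group, joined by a double bond to an unlabelled methylene end and by a single bond to O6, and O6 carries the methyl group. The second molecule, the diene `C=C(C)[CH:2]=[CH2:4]`, is isoprene: C2 is joined by a double bond to the methylene carbon C4, and its other carbon neighbour is the inner diene carbon, which bears a methyl group and a methylene end of its own. O6-C1 breaks and C2-C4 drops to a single bond. At the saddle point the reacting atoms C1, C2, C4 and O6 make a ring of four atoms. The new bonds in the product `C=C(C)[CH:2]([CH2:4][O:6]C)[CH:1]=C` are C2-C1 and C4-O6: C1 bears C2 in place of O6, C2 bears C1, C4 and the isopropenyl group, and C4 bears the methoxy group. Gas phase, electronic energies, barriers from the separated molecules; the geometries come from B3LYP-D3(BJ)/def2-SVP. This step's barrier reads 72.6 kcal/mol at B3LYP/def2-SVP and 66.1 kcal/mol at B3LYP-D3(BJ)/def2-SVP, a move by -6.5 kcal/mol. For that change the class's median is -6.4 kcal/mol over 179 steps computed alike; eight of ten lie between -8.1 kcal/mol and -5.2 kcal/mol; this step lies inside that span. For a next step computed alike expect the barrier at B3LYP-D3(BJ)/def2-SVP within 1.7 kcal/mol of its barrier at B3LYP/def2-SVP plus the class's median: the sum lay that near in eight of ten or more of the steps counted. With nothing added this step's barriers at B3LYP/def2-SVP and at B3LYP-D3(BJ)/def2-SVP lie 6.5 kcal/mol apart; once the median is added the distance is 0.1 kcal/mol (the sum: 66.2 kcal/mol): within the allowance. This step belongs to the 179 steps counted.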